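What happens in this step, and how high is its barrier: `C[CH:7]=[CH2:5].CN[CH:4]([NH2:2])[NH:6]C>>[H]/[N:2]=[CH:4]/NC.C[CH:7]([CH3:5])[NH:6]C`?

The forecaster mistakenly thought of a reverse ene reaction on seeing these structures, which really show a double group transfer: two fragments would cross to a double bond in one concerted motion. Let us read the drawing just as slowly, before any number comes in. Partner A is `CN[CH:4]([NH2:2])[NH:6]C`, which bears N2, C4, N6 and H2, and partner B is `[CH2:5]=[CH:7]C`, which bears C5 and C7. In partner A, C4 carries three nitrogen atoms. N2 has two hydrogens, one of them H2, while N6 and the third nitrogen each carry a methyl group. In partner B, C7 and C5 share the double bond; C7 carries a methyl group and C5 is the terminal carbon. Two bonds form, C5-H2 and C7-N6, and two bonds break, H2-N2 and N6-C4. C4-N2 rises to a double bond, and C7-C5 drops to a single bond. The reacting atoms form a ring of six atoms. The products are `[H]/N=C/NC` and `CNC(C)C`.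

Now follow the reasoning that led to a forecast. The forecaster reasoned that H2 would pass from N2 to C5, and that N6 would pass from C4 to C7. The forecaster argued that an unactivated alkene would be a poor hydrogen acceptor and a poor electrophile at once, and that the bond to be broken at N2 would be strong. It concluded that the barrier would lie in the range of thermal ene-like steps on simple alkenes. The forecaster expected a fairly synchronous transition state with balanced bond orders. It reasoned that C7-N6 would still be clearly stretched beyond a full bond, and that H2-N2 would be stretched as well, with H2 between N2 and C5. It concluded that the transition state should sit centrally along the path.

Now let us turn to the calculation, and take the energy first. One convention applies from here on: barriers are counted from the complex of the two partners; unless something else is named they are given in electronic energy, in the gas phase, at ωB97M-V/def2-TZVP//B3LYP-D3(BJ)/def2-SVP. Begin with the cost of deforming the two partners. The electronic distortion energy of partner A at B3LYP-D3(BJ)/def2-SVP in the gas phase, 22.3 kcal/mol, is smaller than that of partner B, 48.9 kcal/mol. Set against that cost stands an electronic interaction energy of -27.8 kcal/mol between the two distorted partners at the transition state at B3LYP-D3(BJ)/def2-SVP in the gas phase. The 22.3 kcal/mol of electronic energy to distort partner A, the 48.9 kcal/mol of electronic energy to distort partner B and the electronic interaction energy of -27.8 kcal/mol between them add up to the barrier of 43.4 kcal/mol in electronic energy above the separated molecules at B3LYP-D3(BJ)/def2-SVP in the gas phase. You asked how high the step is, and the calculation puts it at a barrier of 50.7 kcal/mol in electronic energy above the complex of the two partners at ωB97M-V/def2-TZVP//B3LYP-D3(BJ)/def2-SVP in the gas phase. The blind forecast of 40.0 kcal/mol for the barrier in electronic energy above the complex of the two partners at ωB97M-V/def2-TZVP//B3LYP-D3(BJ)/def2-SVP in the gas phase was 10.7 kcal/mol too low. Over the whole step the computed result is a reaction energy in electronic energy between the minima at the two ends of the path at ωB97M-V/def2-TZVP//B3LYP-D3(BJ)/def2-SVP in the gas phase that comes to -15.6 kcal/mol.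

Next comes the geometry, one bond at a time. For the bond between C7 and N6, the optimised structures show a C7-N6 distance of 1.48 Å at the product end of the path and a C7-N6 distance of 1.60 Å at the transition state. The forecast of 2.05 Å for C7-N6 was 0.45 Å too long. Now look at the other side of the ring, where H2 leaves N2. This bond shows an H2-N2 distance of 1.02 Å at the reactant end of the path and an H2-N2 distance of 1.14 Å at the transition state. The forecast of 1.35 Å for H2-N2 was 0.21 Å too long. The new bond to H2 shows a C5-H2 distance of 1.10 Å at the product end of the path and a C5-H2 distance of 1.68 Å at the transition state. The bond joining N6 to C4 shows an N6-C4 distance of 1.46 Å at the reactant end of the path and an N6-C4 distance of 1.65 Å at the transition state.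

That leaves the look of the whole transition state, and one definition is needed for it: by bond order is meant the Wiberg bond order in the IAO basis, at B3LYP-D3(BJ)/def2-SVP. How far has each bond come? C7-N6 has made 81% of its change in bond order at the transition state, and C5-H2 has made 30% of its change in bond order. H2-N2 has made 32% of its change in bond order, and N6-C4 has made 25% of its change in bond order. With C7-N6 so far ahead, the transition state is less synchronous, and its bond orders less balanced, than the forecaster expected. Along the path, along the path H2-N2 and C5-H2 change together, and along the path N6-C4 lags behind C7-N6. On average the four forming and breaking bonds stand at 42% of their change in bond order at the transition state. The blind forecast that the transition state would be central holds: this is a central transition state.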